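How high is the barrier of the step `Cl/[CH:2]=[CH:9]/[CH:8]=[CH2:3].C/[CH:5]=[CH:4]/C=O>>C[C@@H:5]1[CH2:3][CH:8]=[CH:9][C@H:2](Cl)[C@H:4]1C=O`, how long are the two forming bonds at the transition state, and where along the path does that transition state stand?

On seeing the structures the forecaster thought that the aldehyde group on C4 would draw electron density out of the C5-C4 double bond and lower its acceptor orbital. As drawn, from left to right, this step is a Diels-Alder reaction. Partner A is `[CH2:3]=[CH:8]/[CH:9]=[CH:2]/Cl`, which bears C2, C3, C8 and C9, and partner B is `C/[CH:5]=[CH:4]/C=O`, which bears C4 and C5. Reading the drawn product, two bonds form, C3-C5 and C2-C4, and a ring of six atoms closes. C8-C9 rises to a double bond, while C3-C8, C9-C2 and C5-C4 each drop to a single bond.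

The forecaster reasoned that the chlorine on C2 would do little to speed the addition. It reasoned that the methyl on C5 would resist one forming bond and weaken the pull of the aldehyde group. The forecaster argued that bringing two molecules together would carry an entropic penalty in free energy. From these points the forecaster inferred a value for the barrier.

The forecaster reasoned that C3-C5 should be the shorter forming bond because the acceptor orbital should be largest at C5. The methyl on C5 was thought to stretch that bond slightly. C2-C4 should trail it as the bond between two substituted carbons, and the forecaster guessed a clearly greater length there. The forecaster judged that the transition state would lie early with both bonds still long and the diene only partly flattened.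

For everything that now comes from the calculation, energies are given in free energy (harmonic, 1 atm) at B3LYP-D3(BJ)/def2-SVP in the gas phase and a barrier is counted from the separated molecules, unless something else is named. The frontier orbitals of the separate molecules open the account, and the calculation places the HOMO of partner A at -6.5 eV at B3LYP-D3(BJ)/def2-SVP and the LUMO of partner A at -1.2 eV at B3LYP-D3(BJ)/def2-SVP. Beside them stand the HOMO of partner B at -6.9 eV at B3LYP-D3(BJ)/def2-SVP and the LUMO of partner B at -1.8 eV at B3LYP-D3(BJ)/def2-SVP. Pairing them across the two molecules, the gap from the HOMO of partner A to the LUMO of partner B at B3LYP-D3(BJ)/def2-SVP, 4.7 eV, is smaller than the gap from the HOMO of partner B to the LUMO of partner A at B3LYP-D3(BJ)/def2-SVP, 5.7 eV.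

The step as a whole comes with a -21.1 kcal/mol reaction energy at B3LYP-D3(BJ)/def2-SVP in the gas phase, in free energy (harmonic, 1 atm), between the separate, relaxed molecules of the two sides. How high is the climb on the way there? Single-point energies on the optimised structures offer a barrier of 35.5 kcal/mol at ωB97X-D/def2-TZVP//B3LYP-D3(BJ)/def2-SVP in the gas phase, in free energy (harmonic, 1 atm), above the separated molecules. The same structures offer a barrier of 34.5 kcal/mol at ωB97M-V/def2-TZVP//B3LYP-D3(BJ)/def2-SVP in the gas phase, in free energy (harmonic, 1 atm), above the separated molecules. Staying with those structures, the third figure is a barrier of 31.8 kcal/mol at B3LYP-D3(BJ)/def2-TZVP//B3LYP-D3(BJ)/def2-SVP in the gas phase, in free energy (harmonic, 1 atm), above the separated molecules. The reference value is a barrier of 27.1 kcal/mol at B3LYP-D3(BJ)/def2-SVP in the gas phase, in free energy (harmonic, 1 atm), above the separated molecules. The blind forecast of 28.0 kcal/mol for the barrier in free energy (harmonic, 1 atm) above the separated molecules at B3LYP-D3(BJ)/def2-SVP in the gas phase came out 0.9 kcal/mol too high, which counts as a hit.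

Now the geometry of the saddle point. There the reacting atoms form a ring of six atoms, and its shape is exo, with the aldehyde group s-cis to the C5-C4 double bond. At the methyl-bearing carbon the optimised structure shows a C3-C5 distance of 2.04 Å at the transition state. The forecast of 2.15 Å for C3-C5 came out 0.11 Å too long, which counts as a hit. At the formyl-bearing carbon the saddle point shows a C2-C4 distance of 2.50 Å. The forecast of 2.45 Å for C2-C4 came out 0.05 Å too short, which counts as a hit. The product end closes the path with a C3-C5 distance of 1.55 Å at the product end of the path and a C2-C4 distance of 1.55 Å.

How far have the bonds come? The charges are IAO charges and the bond orders are of Wiberg's kind, in the IAO basis. The forming bonds show a bond order of 0.47 for C3-C5 at the transition state and a bond order of 0.24 for C2-C4. In terms of progress, C3-C5 stands at 47% of its change in bond order, and C2-C4 stands at 25% of its change in bond order. The two forming bonds have made 36% of their change in bond order on average. The three bonds drawn double in the reactants show a bond order of 1.42 for C3-C8, a bond order of 1.52 for C9-C2 and a bond order of 1.38 for C5-C4. The bond drawn single in partner A shows a bond order of 1.37 for C8-C9. C3-C5 is further along than C2-C4 at the transition state, with a synchronicity of 0.69 at the transition state. Along the path the bonds change in one stage. The blind forecast that the transition state would be early holds: the transition state is early.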